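The starting structure `O=C1C=C(Cl)[C@@H]1c1ccncc1` is a four-membered ring that carries a ketone. With labels it reads `O=[C:3]1[CH:8]=[C:1](Cl)[C@@H:4]1c1ccncc1`. The carbonyl carbon C3 is bonded to C8 and to C4. C8 bears one hydrogen and is joined by a double bond to C1, and C1 bears the chlorine. C4 is the one saturated ring carbon: it bears one hydrogen and a pyridyl group, attached through the ring carbon opposite the nitrogen, and its two ring bonds go to C3 and C1.

Which bonds change? On both paths C3-C4 breaks, C3-C8 rises to a double bond, C1-C4 rises to a double bond and C8-C1 drops to a single bond. The ring opens, and the open chain ends in a ketene unit at C3 and C8, with a new alkene at C1 and C4.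

Where, then, do the two paths part? They part in the geometry of that new alkene. The E-alkene path is `O=[C:3]1[CH:8]=[C:1](Cl)[C@@H:4]1c1ccncc1>>O=[C:3]=[CH:8]/[C:1](Cl)=[CH:4]\c1ccncc1`. It ends in `O=[C:3]=[CH:8]/[C:1](Cl)=[CH:4]\c1ccncc1`, with the pyridyl group on the same side of the C1-C4 double bond as C8 and across from the chlorine. The Z-alkene path is `O=[C:3]1[CH:8]=[C:1](Cl)[C@H:4]1c1ccncc1>>O=[C:3]=[CH:8]/[C:1](Cl)=[CH:4]/c1ccncc1`. It ends in `O=[C:3]=[CH:8]/[C:1](Cl)=[CH:4]/c1ccncc1`, with the pyridyl group on the same side as the chlorine and across from C8. The starting structures drawn for the two paths are mirror images, but either enantiomer can take either path.

What could be expected from the structures alone? The forecaster reasoned that the pair would be the two senses of rotation of C4 in one ring opening. It reasoned that the pyridyl group would swing outward on the Z-alkene path and inward on the E-alkene path. The forecaster argued that an inward turn would push the flat ring against the carbonyl carbon and its oxygen. It argued that the filled orbital of a ring turning inward would also be repelled by the electron density of the breaking bond. The forecaster judged that the outward contact with the chlorine would be much milder. The forecaster expected that the Z-alkene path would have the lower barrier, and it guessed a size for the gap.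

The level is ωB97M-V/def2-TZVP//B3LYP-D3(BJ)/def2-SVP in the gas phase and the energies are given in electronic energy, unless something else is named; a barrier is counted from the reactant at its lowest located minimum. On the two barriers, the blind forecast that the Z-alkene path would have the lower barrier holds: the barrier in electronic energy above the reactant at its lowest located minimum at ωB97M-V/def2-TZVP//B3LYP-D3(BJ)/def2-SVP in the gas phase on the Z-alkene path, 23.2 kcal/mol, is lower than that on the E-alkene path, 26.1 kcal/mol. As for the size of the separation, the blind forecast of 4.0 kcal/mol for the gap by which the Z-alkene path would lie below the other, both barriers taken in electronic energy above the reactant at its lowest located minimum at ωB97M-V/def2-TZVP//B3LYP-D3(BJ)/def2-SVP in the gas phase, came out 1.1 kcal/mol too large, which counts as a hit.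

The Z-alkene path is favoured over the E-alkene path, of the paths computed, and the barrier in electronic energy above the reactant at its lowest located minimum at ωB97M-V/def2-TZVP//B3LYP-D3(BJ)/def2-SVP in the gas phase of the Z-alkene path lies 2.9 kcal/mol below that of the E-alkene path.

What of the energy of the ring opening as a whole? For the two products, the reaction energy in electronic energy between the separate, relaxed molecules of the two sides at ωB97M-V/def2-TZVP//B3LYP-D3(BJ)/def2-SVP in the gas phase on the E-alkene path, -2.5 kcal/mol, and that on the Z-alkene path, -1.6 kcal/mol, are about the same.

And what of the transition states themselves? Bond orders are Wiberg bond orders in the IAO basis and charges are IAO charges, at B3LYP-D3(BJ)/def2-SVP. Set side by side, the two paths are about the same in the share of its change in bond order that C3-C4 has made, the charge on C3 and the charge on C4, all at the transition state.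

One further comparison comes from the method that supplied the geometries: the barrier in electronic energy above the reactant at its lowest located minimum at B3LYP-D3(BJ)/def2-SVP in the gas phase on the E-alkene path, 21.9 kcal/mol, is higher than that on the Z-alkene path, 18.1 kcal/mol.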